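Here are the bonds you have to account for in the step as drawn: `FC(F)[C:5]#[N+:9][CH-:1][C:2](C1CC1)=[O:7]>>FC(F)[c:5]1[o:7][c:2](C2CC2)[cH:1][n:9]1`. C5-O7 is the one new bond, and it closes the ring. No bond has to break outright. Look also at C5-N9, a triple bond on the left and a ring bond on the right. Then C2-O7 drops to a single bond, and C1-C2 gains double-bond character. On the left, C1 carries the formal negative charge and N9 the formal positive one; on the right, both formal charges are gone. The drawn product holds a five-membered ring.

The step drawn here, read from left to right, is a ring closure of a C-acyl nitrile ylide to an oxazole.

What is open here? How high is the barrier to this closure? And how does the quoted number depend on the kind of energy, the level of theory and the medium?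

You need a convention, and here it is: unless something else is named, barriers are counted from the reactant at its lowest located minimum and given in electronic energy, in the gas phase, at ωB97M-V/def2-TZVP//B3LYP-D3(BJ)/def2-SVP. On those terms, the saddle point stands at a barrier of 2.7 kcal/mol in electronic energy above the reactant at its lowest located minimum at ωB97M-V/def2-TZVP//B3LYP-D3(BJ)/def2-SVP in the gas phase. Is that the barrier? It is one of several correct numbers for one saddle point.

Take the kinds of energy in turn. With zero-point energy, you arrive at a barrier of 2.6 kcal/mol in electronic energy with zero-point energy above the reactant at its lowest located minimum at ωB97M-V/def2-TZVP//B3LYP-D3(BJ)/def2-SVP in the gas phase. The barrier, counted from the reactant at its lowest located minimum, moves by 0.1 kcal/mol when electronic energy with zero-point energy takes the place of electronic energy at B3LYP-D3(BJ)/def2-SVP in the gas phase: the two values count as about the same. Enthalpy is next, and the calculation places the saddle point at a barrier of 2.1 kcal/mol in enthalpy above the reactant at its lowest located minimum at ωB97M-V/def2-TZVP//B3LYP-D3(BJ)/def2-SVP in the gas phase. The barrier, counted from the reactant at its lowest located minimum, moves by 0.6 kcal/mol when enthalpy takes the place of electronic energy at B3LYP-D3(BJ)/def2-SVP in the gas phase: the two values count as about the same.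

The free energy of activation is the free-energy difference between the saddle point and the reactant, the quantity that enters the rate constant in transition-state theory. What does the harmonic treatment give you? It gives a barrier of 3.8 kcal/mol in free energy (harmonic, 1 atm) above the reactant at its lowest located minimum at ωB97M-V/def2-TZVP//B3LYP-D3(BJ)/def2-SVP in the gas phase. Change the standard state and you have a barrier of 3.8 kcal/mol in free energy (harmonic, 1 M) above the reactant at its lowest located minimum at ωB97M-V/def2-TZVP//B3LYP-D3(BJ)/def2-SVP in the gas phase. A different handling of the low modes brings you to a barrier of 3.3 kcal/mol in free energy (low modes after Grimme, 1 atm) above the reactant at its lowest located minimum at ωB97M-V/def2-TZVP//B3LYP-D3(BJ)/def2-SVP in the gas phase. With the standard state changed once again, you reach a barrier of 3.3 kcal/mol in free energy (low modes after Grimme, 1 M) above the reactant at its lowest located minimum at ωB97M-V/def2-TZVP//B3LYP-D3(BJ)/def2-SVP in the gas phase. The barrier, counted from the reactant at its lowest located minimum, moves by 0.6 kcal/mol when free energy (low modes after Grimme, 1 M) takes the place of electronic energy at B3LYP-D3(BJ)/def2-SVP in the gas phase: the two values count as about the same.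

Now keep the geometries and change the level of theory. Side by side, one set of structures, the saddle point and the minima on both sides as optimised at B3LYP-D3(BJ)/def2-SVP, gives a barrier in electronic energy above the reactant at its lowest located minimum in the gas phase of 3.0 kcal/mol at B3LYP-D3(BJ)/def2-SVP, 2.4 kcal/mol at B3LYP-D3(BJ)/6-31G(d), 3.7 kcal/mol at B3LYP-D3(BJ)/def2-TZVP, 4.0 kcal/mol at ωB97X-D/def2-TZVP and 2.7 kcal/mol at ωB97M-V/def2-TZVP. Take these one at a time. Set against B3LYP-D3(BJ)/def2-SVP, B3LYP-D3(BJ)/6-31G(d)//B3LYP-D3(BJ)/def2-SVP moves the barrier, counted from the reactant at its lowest located minimum, by 0.6 kcal/mol: the two values count as about the same; both barriers are in electronic energy in the gas phase. Set against B3LYP-D3(BJ)/def2-SVP, B3LYP-D3(BJ)/def2-TZVP//B3LYP-D3(BJ)/def2-SVP moves the barrier, counted from the reactant at its lowest located minimum, by 0.7 kcal/mol: the two values count as about the same; both barriers are in electronic energy in the gas phase. Set against B3LYP-D3(BJ)/def2-SVP, ωB97X-D/def2-TZVP//B3LYP-D3(BJ)/def2-SVP moves the barrier, counted from the reactant at its lowest located minimum, by 1.0 kcal/mol: the two values count as about the same; both barriers are in electronic energy in the gas phase.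

What happens when you surround the molecule with a continuum? Going from the gas phase to a conductor-like polarizable continuum model of acetonitrile at B3LYP-D3(BJ)/def2-SVP, in electronic energy, raises the barrier, counted from the reactant at its lowest located minimum, by 1.9 kcal/mol. Next, going from the gas phase to the SMD (solvation model based on density) continuum model of acetonitrile at B3LYP-D3(BJ)/def2-SVP, in electronic energy, raises the barrier, counted from the reactant at its lowest located minimum, by 2.1 kcal/mol. And finally, going from the gas phase to the SMD (solvation model based on density) continuum model of toluene at B3LYP-D3(BJ)/def2-SVP, in electronic energy, raises the barrier, counted from the reactant at its lowest located minimum, by 1.4 kcal/mol.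

Where does the step lead? This ring closure has a reaction energy that comes to -38.0 kcal/mol in electronic energy between the minima at the two ends of the path at B3LYP-D3(BJ)/def2-SVP in the gas phase. It also has a reaction energy that comes to -45.2 kcal/mol in electronic energy between the minima at the two ends of the path at ωB97M-V/def2-TZVP//B3LYP-D3(BJ)/def2-SVP in the gas phase.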